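Which bonds change between the labelled atoms in the step `CC[C:5]#[N+:3][N-:7]C.CO[C:6]#[CH:8]>>CC[c:5]1[n:3][n:7](C)[c:6](OC)[cH:8]1`, and what does each reacting atom carry? In `CC[C:5]#[N+:3][N-:7]C` an ethyl group sits on C5 and a methyl group on N7, while the central atom N3 carries no group. In `CO[C:6]#[CH:8]` a methoxy group is attached through its oxygen to C6, and the other alkyne carbon, C8, carries one hydrogen.

As drawn, from left to right, this step is a 1,3-dipolar cycloaddition of a nitrile imine to an alkyne.

The chain C5, N3, N7 is drawn with a triple bond C5-N3, a formal positive charge on N3 and a formal negative charge on N7. The alkyne supplies the two carbons C6 and C8, drawn with a triple bond between them. Each end of the chain bonds to one end of the alkyne. C5, the end with the ethyl group, bonds to C8, the alkyne carbon with the hydrogen. N7, the end with the methyl group, bonds to C6, the alkyne carbon with the methoxy group. Two bonds form, C5-C8 and N7-C6, and no bond breaks as drawn. C5-N3 is drawn as a triple bond in the reactant and as a double bond in the product, and so is C8-C6.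

The new bonds close the pyrazole ring of `CC[c:5]1[cH:8][c:6](OC)[n:7](C)[n:3]1`, a ring of five atoms with no formal charges, in which N7 carries its methyl group and two ring bonds.

Both barriers are electronic energies in the gas phase, counted from the separated molecules, on geometries from B3LYP-D3(BJ)/def2-SVP. This step's barrier reads 3.6 kcal/mol at B3LYP-D3(BJ)/def2-SVP and 6.7 kcal/mol at B3LYP-D3(BJ)/def2-TZVP, a move by +3.1 kcal/mol. Among the 103 steps of its class computed alike the median move is +2.5 kcal/mol; between +2.0 kcal/mol and +3.6 kcal/mol lie eight of ten: this step lies inside that span. Add the class's median to a barrier at B3LYP-D3(BJ)/def2-SVP: in eight of ten or more of these steps the sum lay within 1.1 kcal/mol of the barrier at B3LYP-D3(BJ)/def2-TZVP; on a next step of the class allow for as much. This step's own sum, 6.1 kcal/mol, misses its barrier at B3LYP-D3(BJ)/def2-TZVP by 0.6 kcal/mol: within the allowance; taken as it is, the barrier at B3LYP-D3(BJ)/def2-SVP misses that at B3LYP-D3(BJ)/def2-TZVP by 3.1 kcal/mol; this step is itself among the 103 steps counted.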